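`C/[CH:2]=[CH:9]/[CH:5]=[CH:8]/C#N.N#C[C:7]#[CH:4]`

Student: If I quote a barrier for this cycloaddition, how far does the number depend on the level at which the energy is evaluated?

Tutor: Begin with the bonds, and the energies come afterwards. Two bonds form: C2-C4 is a new bond, and C8-C7 is a new bond. You can read this from the labelled reaction, `C/[CH:2]=[CH:9]/[CH:5]=[CH:8]/C#N.N#C[C:7]#[CH:4]>>C[C@@H:2]1[CH:9]=[CH:5][C@H:8](C#N)[C:7](C#N)=[CH:4]1`. The diene `C/[CH:2]=[CH:9]/[CH:5]=[CH:8]/C#N` carries a methyl group on C2 and a cyano group on C8, the two ends of its four-carbon chain. The alkyne `N#C[C:7]#[CH:4]` carries its cyano group on C7, while C4 bears a hydrogen. Inside the diene, C2-C9 drops to a single bond and C5-C8 drops to a single bond, while C9-C5 rises to a double bond. In the alkyne, the triple bond C4-C7 drops to a double bond. At the saddle point the reacting atoms form a ring of six atoms. The product `C[C@@H:2]1[CH:9]=[CH:5][C@H:8](C#N)[C:7](C#N)=[CH:4]1` keeps the methyl group on C2 and has the two cyano groups on the neighbouring carbons C8 and C7.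

Now to your question. The saddle point and the minima on both sides were optimised once, and every other level only evaluates the energy again on those structures. Here is the convention for what comes next: the level is B3LYP-D3(BJ)/def2-SVP in the gas phase and the energies are given in electronic energy, unless something else is named; a barrier is counted from the separated molecules.

How high is the barrier at each level, taken one name after another? For this saddle point, keeping the structures of the saddle point and of the minima on both sides as B3LYP-D3(BJ)/def2-SVP gave them, the barrier in electronic energy above the separated molecules in the gas phase is 16.3 kcal/mol at B3LYP-D3(BJ)/def2-SVP, 22.5 kcal/mol at M06-2X/def2-TZVP, 16.7 kcal/mol at PBE0-D3(BJ)/def2-TZVP, 22.6 kcal/mol at ωB97X-D/6-311+G(d,p) and 20.9 kcal/mol at ωB97X-D/def2-SVP.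

What does each level say about the energy of the whole reaction? At the level of the geometries the calculation finds a reaction energy of -55.6 kcal/mol in electronic energy between the separate, relaxed molecules of the two sides at B3LYP-D3(BJ)/def2-SVP in the gas phase. Next in the row stands a reaction energy of -54.7 kcal/mol in electronic energy between the separate, relaxed molecules of the two sides at M06-2X/def2-TZVP//B3LYP-D3(BJ)/def2-SVP in the gas phase. The third entry is a reaction energy of -60.8 kcal/mol in electronic energy between the separate, relaxed molecules of the two sides at PBE0-D3(BJ)/def2-TZVP//B3LYP-D3(BJ)/def2-SVP in the gas phase. Then come a reaction energy of -58.7 kcal/mol in electronic energy between the separate, relaxed molecules of the two sides at ωB97X-D/6-311+G(d,p)//B3LYP-D3(BJ)/def2-SVP in the gas phase and a reaction energy of -63.6 kcal/mol in electronic energy between the separate, relaxed molecules of the two sides at ωB97X-D/def2-SVP//B3LYP-D3(BJ)/def2-SVP in the gas phase.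

That leaves the part you really asked about: by how much, and which way, does each change of level shift the barrier against the geometry's own level? I keep the same order of names. To begin, in electronic energy in the gas phase, the change from B3LYP-D3(BJ)/def2-SVP to M06-2X/def2-TZVP//B3LYP-D3(BJ)/def2-SVP raises the barrier, counted from the separated molecules, by 6.3 kcal/mol. Next, in electronic energy in the gas phase, the change from B3LYP-D3(BJ)/def2-SVP to PBE0-D3(BJ)/def2-TZVP//B3LYP-D3(BJ)/def2-SVP moves the barrier, counted from the separated molecules, by 0.5 kcal/mol, which counts as about the same. For the third, in electronic energy in the gas phase, the change from B3LYP-D3(BJ)/def2-SVP to ωB97X-D/6-311+G(d,p)//B3LYP-D3(BJ)/def2-SVP raises the barrier, counted from the separated molecules, by 6.3 kcal/mol. And to close the row, in electronic energy in the gas phase, the change from B3LYP-D3(BJ)/def2-SVP to ωB97X-D/def2-SVP//B3LYP-D3(BJ)/def2-SVP raises the barrier, counted from the separated molecules, by 4.6 kcal/mol.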